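`COC(=O)[C:3]1=[C:2](C(F)(F)F)[N:4](C)[C:6](=[O:1])[C:9]1=O>>COC(=O)[C:3](/[C:2](C(F)(F)F)=[N:4]/C)=[C:9]=O.[C-:6]#[O+:1]`

`CC[C:2]1=[C:3](C(=O)OC)[C:9](=[O:7])[C:6](=[O:1])[N:4]1C>>CC/[C:2]([C:3](C(=O)OC)=[C:9]=[O:7])=[N:4]\C.[C-:6]#[O+:1]`

As drawn, from left to right, either reaction is a loss of carbon monoxide from a pyrrole-2,3-dione to an imidoylketene.

Common to the trifluoromethyl member and the ethyl member is a five-membered ring. The ring runs from N4 through C2, C3 and C9 to C6 and back to N4. N4 carries a methyl group, C3 a methyl ester group, C6 the carbonyl oxygen O1, and C9 a second carbonyl oxygen, labelled O7 in the ethyl member. A carbon-carbon double bond joins C2 and C3. In both members two bonds break: N4-C6 and C6-C9. These are the two ring bonds at C6, so C6 leaves with O1 and the ring opens. No bond forms between atoms that are unconnected in the reactant. As drawn, N4-C2 rises to a double bond, C3-C2 drops to a single bond, and C9-C3 rises to a double bond. C6-O1 rises to a triple bond. The one group changed is the group on C2: a trifluoromethyl group in the trifluoromethyl member, an ethyl group in the ethyl member. C2 is an end of neither breaking bond. It stands next to N4, an end of N4-C6, and it is itself an end of N4-C2 and C3-C2. Each member gives carbon monoxide, made of C6 and O1, and an open-chain imidoylketene. In that product C3 carries the methyl ester group, C9 is the ketene carbon, and C2 keeps its group and is joined to the methyl-bearing N4.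

Both members' barriers are counted from the reactant at its lowest located minimum; each structure is the one optimised in the gas phase, with the solvent model added by a single-point calculation; a gap is called only where it is larger than 1.0 kcal/mol; electronic energy and the level B3LYP-D3(BJ)/def2-SVP apply to every barrier here. In the gas phase the calculation gives 43.3 kcal/mol for the trifluoromethyl member and 48.4 kcal/mol for the ethyl member; the gap is 5.1 kcal/mol, and the lower barrier is the trifluoromethyl member's. The barriers in a conductor-like polarizable continuum model of acetonitrile are 47.0 kcal/mol for the trifluoromethyl member and 55.2 kcal/mol for the ethyl member; the trifluoromethyl member's is the lower by 8.2 kcal/mol. Between the gas phase and the conductor-like model of acetonitrile the two barriers move by +3.7 kcal/mol (the trifluoromethyl member) and +6.8 kcal/mol (the ethyl member): the gap (the ethyl member's barrier less the trifluoromethyl member's) goes from +5.1 kcal/mol to +8.2 kcal/mol and so moves by 3.1 kcal/mol. Over 202 counted pairs, made of 139 reactions of this class, the median size of a barrier's move is 5.0 kcal/mol, that of a gap's move 0.7 kcal/mol; 1.6 kcal/mol or less is the move of eight gaps in ten; where the gap is called in the gas phase, in 139 pairs, the order holds in the conductor-like model of acetonitrile in 125, turns in none and is too close to call in 14; the count takes in this pair too. Where a further pair of the class comes in, take the gap in the gas phase as the estimate of the gap in the conductor-like model of acetonitrile, usually to within 1.6 kcal/mol; a single barrier is another matter: its median move, 5.0 kcal/mol, is at least twice the gap's, 0.7 kcal/mol; what is counted is what the change of medium does to a pair's gap, not the error of the continuum model. For this pair the gap's move is 3.1 kcal/mol: beyond the 1.6 kcal/mol that covers eight cases of ten; and the order stands: the lower barrier is the trifluoromethyl member's in the gas phase and in the conductor-like model of acetonitrile.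

How often such an estimate holds was counted on some computed cases of the class; for further cases it may hold less often.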